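In `CN(C)C(=O)[C:3]1=[CH:7][CH2:8][S:9](=O)(=O)[C:4]1(C)C>>CN(C)C(=O)[C:3]([CH:7]=[CH2:8])=[C:4](C)C.O=[S:9]=O`, two bonds have to break, C8-S9 and C4-S9. No new bond joins atoms that were apart. The ring as drawn has five atoms: C3, C7, C8, S9 and C4. S9 carries two oxygens, C4 carries two methyl groups, and C3 carries the dimethylamide group. As drawn, from left to right, this step is a cheletropic loss of sulfur dioxide from a 3-sulfolene to a diene.

What else changes in the drawing? C7-C3 drops to a single bond. C8-C7 rises to a double bond, and C3-C4 rises to a double bond. The sulfur keeps both its oxygens and departs as `O=S=O`, while the rest of the molecule stays behind as `C=CC(C(=O)N(C)C)=C(C)C`.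

On which structures do the energies rest? The saddle point and the minima on both sides were optimised at B3LYP-D3(BJ)/def2-SVP, and each of the other levels named below is a single point on those structures. Three questions are open. How high is the barrier at the geometry's own level? What do the other levels give for this same saddle point? How far does each of those barriers stand from the number at the geometry's own level?

Take the height of the barrier. The level is B3LYP-D3(BJ)/def2-SVP in the gas phase, the energies are given in electronic energy and a barrier is counted from the reactant at its lowest located minimum, unless something else is named. For breaking C8-S9 and C4-S9, the calculation gives a barrier of 22.5 kcal/mol in electronic energy above the reactant at its lowest located minimum at B3LYP-D3(BJ)/def2-SVP in the gas phase.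

What do the other levels give? The single points begin with a barrier of 25.3 kcal/mol in electronic energy above the reactant at its lowest located minimum at B3LYP/6-31G(d)//B3LYP-D3(BJ)/def2-SVP in the gas phase. Next comes a barrier of 25.6 kcal/mol in electronic energy above the reactant at its lowest located minimum at B3LYP-D3(BJ)/6-31G(d)//B3LYP-D3(BJ)/def2-SVP in the gas phase. The series continues with a barrier of 27.3 kcal/mol in electronic energy above the reactant at its lowest located minimum at B3LYP-D3(BJ)/def2-TZVP//B3LYP-D3(BJ)/def2-SVP in the gas phase. The same saddle point also carries a barrier of 35.7 kcal/mol in electronic energy above the reactant at its lowest located minimum at PBE0-D3(BJ)/def2-TZVP//B3LYP-D3(BJ)/def2-SVP in the gas phase. The series closes with a barrier of 32.6 kcal/mol in electronic energy above the reactant at its lowest located minimum at ωB97X-D/def2-SVP//B3LYP-D3(BJ)/def2-SVP in the gas phase.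

Now the two sides of the step, set against each other. The starting figure is a 13.3 kcal/mol reaction energy in electronic energy between the separate, relaxed molecules of the two sides at B3LYP-D3(BJ)/def2-SVP in the gas phase. The single points begin with a 5.7 kcal/mol reaction energy in electronic energy between the separate, relaxed molecules of the two sides at B3LYP/6-31G(d)//B3LYP-D3(BJ)/def2-SVP in the gas phase, and then comes a 15.1 kcal/mol reaction energy in electronic energy between the separate, relaxed molecules of the two sides at B3LYP-D3(BJ)/6-31G(d)//B3LYP-D3(BJ)/def2-SVP in the gas phase. Next stands a 14.1 kcal/mol reaction energy in electronic energy between the separate, relaxed molecules of the two sides at B3LYP-D3(BJ)/def2-TZVP//B3LYP-D3(BJ)/def2-SVP in the gas phase. The series goes on with a 25.4 kcal/mol reaction energy in electronic energy between the separate, relaxed molecules of the two sides at PBE0-D3(BJ)/def2-TZVP//B3LYP-D3(BJ)/def2-SVP in the gas phase, and it ends with a 17.1 kcal/mol reaction energy in electronic energy between the separate, relaxed molecules of the two sides at ωB97X-D/def2-SVP//B3LYP-D3(BJ)/def2-SVP in the gas phase.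

That leaves the distance of each barrier from the geometry's own level, taken in the same order. To begin with, in electronic energy in the gas phase, the change from B3LYP-D3(BJ)/def2-SVP to B3LYP/6-31G(d)//B3LYP-D3(BJ)/def2-SVP raises the barrier, counted from the reactant at its lowest located minimum, by 2.8 kcal/mol. Next, in electronic energy in the gas phase, the change from B3LYP-D3(BJ)/def2-SVP to B3LYP-D3(BJ)/6-31G(d)//B3LYP-D3(BJ)/def2-SVP raises the barrier, counted from the reactant at its lowest located minimum, by 3.1 kcal/mol. For the following single point, in electronic energy in the gas phase, the change from B3LYP-D3(BJ)/def2-SVP to B3LYP-D3(BJ)/def2-TZVP//B3LYP-D3(BJ)/def2-SVP raises the barrier, counted from the reactant at its lowest located minimum, by 4.8 kcal/mol. Then, in electronic energy in the gas phase, the change from B3LYP-D3(BJ)/def2-SVP to PBE0-D3(BJ)/def2-TZVP//B3LYP-D3(BJ)/def2-SVP raises the barrier, counted from the reactant at its lowest located minimum, by 13.2 kcal/mol. Finally, in electronic energy in the gas phase, the change from B3LYP-D3(BJ)/def2-SVP to ωB97X-D/def2-SVP//B3LYP-D3(BJ)/def2-SVP raises the barrier, counted from the reactant at its lowest located minimum, by 10.1 kcal/mol.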